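`C[C:1]#[CH:3].C1CC1[S:2][OH:6]>>C/[CH:1]=[CH:3]/[S@:2](C1CC1)=[O:6]`

`C[C:1]#[CH:3].COC(OC)[S:2][OH:6]>>COC(OC)[S@:2](/[CH:3]=[CH:1]/C)=[O:6]`

The pair shown is made of two reactions of a single class: each time, from left to right as drawn, a syn addition of a sulfenic acid to an alkyne over five centres, giving the vinyl sulfoxide.

Both reactions have the same alkyne, propyne, whose C1 carries the methyl group and whose C3 is the terminal carbon, and both pair it with a sulfenic acid, in which S2 is bonded to O6 and O6 to H6. On the left-hand side of each reaction stand these two separate molecules; on the right-hand side stands one molecule, a vinyl sulfoxide. Two bonds are present on the right that are absent on the left, C1-H6 and C3-S2, and one is gone, O6-H6. The C1-C3 triple bond of the left-hand side is a double bond on the right, with the methyl group and S2 on opposite sides of it, and the bond between sulfur and oxygen is drawn single on the left and double on the right. The one changed group is the substituent on S2. In the cyclopropyl member it is a three-membered carbon ring, joined to S2 through one ring carbon; in the dimethoxymethyl member it is a single carbon bearing two methoxy groups, joined to S2 through that carbon. On both sides of each reaction this group stands directly on S2, an atom whose bonds change.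

Reactants and products keep the structures optimised at B3LYP-D3(BJ)/def2-SVP, where their harmonic frequencies are computed as well; either member's reaction energy is a difference between the separate, relaxed molecules of the two sides: right-hand side less left-hand side; which member has the lower, that is the more negative, reaction energy is said only for differences above 1.0 kcal/mol; neither the level nor the medium changes: each number is a reaction energy at B3LYP-D3(BJ)/def2-SVP in the gas phase; free energy is meant at 298.15 K, with each molecule as an ideal gas at 1 atm; both reactions join two molecules into one; the entropy lost with the free motion of two molecules enters only the free energy, with a plus sign.

Taken in electronic energy, the reaction energy is -26.3 kcal/mol in the cyclopropyl member's case and -24.6 kcal/mol in the dimethoxymethyl member's: the cyclopropyl member is lower in reaction energy by 1.7 kcal/mol.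

In free energy the cyclopropyl member shows a reaction energy of -11.9 kcal/mol, the dimethoxymethyl member one of -10.7 kcal/mol: a difference of 1.2 kcal/mol, and the cyclopropyl member lies lower.

On paper, the dimethoxymethyl member's reaction forwards and the cyclopropyl member's backwards add up to an exchange, whose energy is the dimethoxymethyl member's reaction energy less the cyclopropyl member's.

The cyclopropyl member's reaction energy shifts by +14.4 kcal/mol between electronic energy and free energy; the dimethoxymethyl member's shifts by +13.9 kcal/mol; the difference reads +1.7 kcal/mol in electronic energy and +1.2 kcal/mol in free energy and so changes by 0.5 kcal/mol.

Within the class (279 counted pairs from 200 reactions), this change of the kind of energy shifts a reaction energy by 14.5 kcal/mol and the difference within a pair by 0.4 kcal/mol, median sizes; in eight pairs out of ten the difference changes by at most 0.7 kcal/mol; of 191 pairs with a lower member in electronic energy, that member is still the lower in free energy in 178, the other one in none, and the call is too close in 13; this pair was itself counted for the class.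

For one more pair from the class, take the difference in free energy to be its value in electronic energy: within 0.7 kcal/mol of that value eight times out of ten; the ranking is kept in 178 of 191 ranked pairs; one reaction energy alone shifts by 14.5 kcal/mol in the median, at least double the 0.4 kcal/mol of a difference; the counts compare one setting with the other and give no verdict on the harmonic treatment.

Carried over unchanged, this pair's difference would be off by 0.5 kcal/mol, within the 0.7 kcal/mol allowed; the ranking is the same both times: the cyclopropyl member lies lower in electronic energy and in free energy.

How often such an estimate holds was counted on some computed cases of the class; for further cases it may hold less often.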